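At the reactant end of the path no bond has started to change. The molecule there is an open-chain triene, and the whole step as drawn is `COC/[C:8](=[CH:4]/[CH:1]=[CH2:7])[CH:6]=[CH2:5]>>COC[C:8]1=[CH:6][CH2:5][CH2:7][CH:1]=[CH:4]1`. The step drawn here, read from left to right, is a 6 pi electrocyclic ring closure.

What does the reactant contain? Six carbons form a conjugated line, in the order C7, C1, C4, C8, C6, C5. Three double bonds sit in that line: C7-C1, C4-C8 and C6-C5. The single bonds C1-C4 and C8-C6 stand between them. C7 and C5 are the two methylene ends of the line, and they share no bond in this structure.

What does the product look like? It is a cyclohexadiene, a six-membered carbocycle with two ring double bonds joined through one ring single bond. Its two double bonds are C8-C6 and C1-C4, and C4-C8 is the single bond that links them. C5 and C7 are now two neighbouring methylene carbons of the ring.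

Which bonds change on the way? C7-C5 forms and closes the ring. No bond breaks. Each of the five bonds already present in the line changes its order. C7-C1 drops to a single bond. C1-C4 rises to a double bond. C4-C8 drops to a single bond. C8-C6 rises to a double bond. C6-C5 drops to a single bond. Every hydrogen stays on its carbon.

What do the reacting atoms carry? C5 and C7, the two carbons of the new bond, each bear two hydrogens and no other group. C1, C4 and C6 each bear one hydrogen. C8 bears no hydrogen and carries the one substituent of the molecule, a methoxymethyl group: a methylene carbon bonded to C8, then an ether oxygen, then a methyl group. C8 lies two bonds from C5 along the line and three bonds from C7. C6 stands between C8 and C5, and C4 is the other neighbour of C8. The bonds inside the methoxymethyl group are untouched by the step. In the product the group stands on the ring atom C8, which there carries the double bond to C6.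

How far a bond has come means the share that it has made of its change in Wiberg bond order between the path's two ends; energies are electronic, at B3LYP-D3(BJ)/def2-SVP, in the gas phase, counted from the minimum at the reactant end of the path. The barrier comes to 18.6 kcal/mol, the reaction energy to -26.6 kcal/mol. The saddle point in numbers: C7-C5 2.28 Å (bond order 0.42).

At the saddle point the forming bond has come 41% of its way; its class, 174 steps computed alike, has a median of 40%, with eight of ten from 37% to 41%: this step lies at the upper edge of that span, within a point of its end. Up to a reaction energy of -22.7 kcal/mol, their median, these steps make up the more downhill half, with saddle points at a median of 41%; the other half at 39%: 2 points apart, the more downhill half the further along, but step by step the tie is weak (a correlation of -0.45 between reaction energy and progress; short of -0.50): in this class the two halves do not part clearly; this step is of the more downhill half. The 87 classes computed alike, cut in three by their median reaction energies: in the most downhill third (-107.9 kcal/mol to -31.5 kcal/mol) the classes' saddle points lie at a median of 27%, in the middle third at 39%, in the third at the uphill end (-9.5 kcal/mol to +39.7 kcal/mol) at 51%; this step's class, at -22.7 kcal/mol, is of the middle third; for related steps textbooks know this direction, the more downhill the earlier the saddle point, as the Hammond postulate; inside this step's own class, as said, the halves do not show it. On a next step of this step's class allow for 3 points to either side of the class's median: eight of ten or more of its steps lie within that.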